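How far apart do two kinds of energy put the barrier of a step like this one, and what margin do I keep on a further step?

Start with the groups as drawn in `C[c:5]1[c:3](N)[n:1]o[c:2]1O>>C[C:5]1=[C:3](N)[N:1]2O[C:2]21O`: C5 bears a methyl group, C3 an amino group and C2 a hydroxy group. What changes in this step is this: a carbon-nitrogen bond forms, an aromatic carbon-carbon bond becomes a double bond, an aromatic carbon-carbon bond becomes a single bond, an aromatic carbon-nitrogen bond becomes a single bond, an aromatic carbon-oxygen bond becomes a single bond and an aromatic nitrogen-oxygen bond becomes a single bond; the class of this step holds steps that start from one molecule, taken from two public data sets and computed anew, that share one pattern of such changes with it. Membership goes by the changing bonds and by which of them share an atom, not by what else the molecule bears; the largest member has 10 non-hydrogen atoms.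

The reactant is a neutral five-membered aromatic ring of three carbons, one nitrogen and one oxygen. C5 stands between C2 and C3, N1 is joined to C3, and the unlabelled ring oxygen links N1 to C2, which places N1 and C2 one atom apart across that oxygen. Across that gap, C2-N1 forms as a new bond. C3-C5 rises to a double bond, while C2-C5 and C3-N1 each drop to a single bond. The product is a neutral bicyclic molecule in which the new bond is shared by two rings: a three-membered ring of N1, the oxygen and C2, and a four-membered ring of N1, C3, C5 and C2. C2 is now a saturated carbon bearing its hydroxy group, with N1, the ring oxygen and C5 as its other neighbours. N1 is a bridgehead nitrogen bonded to C2, C3 and the oxygen. One level throughout, B3LYP-D3(BJ)/def2-SVP, geometries and harmonic frequencies included; 298.15 K, an ideal gas at 1 atm; in this class one molecule passes through the saddle point; each barrier is taken from the minimum at the reactant end of the path. A free energy of activation holds more than the electronic barrier: the changes in zero-point energy and thermal enthalpy, and the entropy change times minus the temperature. This step has an electronic barrier of 77.9 kcal/mol; in free energy it stands at 75.2 kcal/mol: a correction of -2.7 kcal/mol. -0.3 kcal/mol is the entropy term by itself: translation and nearly all rotation of the single molecule carry through to the saddle point unchanged. 32 of this class's steps give a median correction of -3.5 kcal/mol; their middle four fifths span -4.0 kcal/mol to -2.4 kcal/mol; the step told here lies inside that range. With only the electronic barrier of a further step in hand: take off 3.5 kcal/mol, keep 1.1 kcal/mol as margin; at least four of five counted steps lay inside. Checked on this step itself: 74.4 kcal/mol from the rule, 75.2 kcal/mol from the calculation, a distance of 0.8 kcal/mol, inside the margin.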